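I start with what is drawn. One molecule is `[CH:7]#[N+:5][NH-:3]`. C7 carries a hydrogen and a triple bond to N5. N5 carries the positive formal charge and sits between C7 and N3. N3 carries a hydrogen and the negative formal charge. The other molecule is `C[C:8]#[C:4]c1ccccc1F`. A methyl group sits on C8, a fluorophenyl group sits on C4, and C4-C8 is drawn as a triple bond.

Which end meets which end? C7 can reach C4 or C8. N3 then takes the carbon that remains. That gives me a fork, and I commit to the names now. Path 2 is `[CH:7]#[N+:5][NH-:3].C[C:8]#[C:4]c1ccccc1F>>C[c:8]1[nH:3][n:5][cH:7][c:4]1-c1ccccc1F`. Here C7-C4 forms and N3-C8 forms, and the methyl group ends up on the ring carbon bonded to N3. Path 1 is `[CH:7]#[N+:5][NH-:3].C[C:8]#[C:4]c1ccccc1F>>C[c:8]1[cH:7][n:5][nH:3][c:4]1-c1ccccc1F`. Here C7-C8 forms and N3-C4 forms, and the fluorophenyl group ends up on the ring carbon bonded to N3. Each product holds a ring of five atoms, with N3 and N5 adjacent and N3 still bearing its hydrogen.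

Next I write down how the forecaster reasoned. The forecaster reasoned that C7 would be the nucleophilic end and N3 the electrophilic end. It reasoned that the aryl ring would polarise the triple bond, and that C8 would carry the larger coefficient in the empty orbital. The forecaster argued that C7 should attack C8 and that N3 should go to C4. The forecaster reasoned that the carbon-carbon bond would be the more advanced of the two new bonds. It thought that the larger aryl group would want the carbon that bonds to nitrogen. The forecaster judged that both effects would point the same way. The forecaster expected that path 1 would have the lower barrier.

Energies are given in electronic energy at ωB97M-V/def2-TZVP//B3LYP-D3(BJ)/def2-SVP in the gas phase and a barrier is counted from the separated molecules, unless something else is named. Turning to the two barriers: the blind forecast that path 1 would have the lower barrier does not hold: the barrier in electronic energy above the separated molecules at ωB97M-V/def2-TZVP//B3LYP-D3(BJ)/def2-SVP in the gas phase on path 1, 11.1 kcal/mol, and that on path 2, 10.9 kcal/mol, are about the same.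

How far apart do they lie? The barrier in electronic energy above the separated molecules at ωB97M-V/def2-TZVP//B3LYP-D3(BJ)/def2-SVP in the gas phase of path 2 and that of path 1 lie 0.2 kcal/mol apart, which counts as about the same. Path 2 and path 1 lie too close to name a winner. I name none and move on to the saddle points.

Each path reaches a transition state whose reacting atoms form a ring of five atoms. I need a convention before I read the bonds. Bond orders are Wiberg bond orders in the IAO basis and charges are IAO charges, at B3LYP-D3(BJ)/def2-SVP.

I take path 2 now. C7-C4 has made 17% of its change in bond order at the transition state of path 2, and N3-C8 has made 17% of its change in bond order. C7-C4 and N3-C8 are about equally far along at the transition state of path 2.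

Now path 1. C7-C8 has made 17% of its change in bond order at the transition state of path 1, and N3-C4 has made 14% of its change in bond order. C7-C8 and N3-C4 are about equally far along at the transition state of path 1.

Where do the saddle points sit along the paths? The transition state is early in both paths.

Now the charges, atom by atom. I begin with the nitrogen end: the charge on N3 at the transition state of path 1, -0.36 e, and that at the transition state of path 2, -0.37 e, are about the same. At the carbon end, path 1 has C7 with a charge of -0.14 e at the transition state of path 1, and path 2 has C7 with a charge of -0.12 e at the transition state of path 2. I turn to the two carbons of the former triple bond. Path 1 has C8 with a charge of -0.04 e at the transition state of path 1 and C4 with a charge of -0.07 e. Path 2 has C4 with a charge of -0.09 e at the transition state of path 2 and C8 with a charge of 0.00 e.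

I still want the two products. The reaction energy in electronic energy between the separate, relaxed molecules of the two sides at ωB97M-V/def2-TZVP//B3LYP-D3(BJ)/def2-SVP in the gas phase on path 1, -108.3 kcal/mol, and that on path 2, -109.2 kcal/mol, are about the same.

One last pair of numbers remains, from the method that gave the geometries. The barrier in electronic energy above the separated molecules at B3LYP-D3(BJ)/def2-SVP in the gas phase on path 1, 7.8 kcal/mol, and that on path 2, 8.4 kcal/mol, are about the same.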